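The bonds come first, in this step: `[Pd+:4]<-1(<-[P:1](C)(C)C)(<-[P:3](C)(C)C)([c:6]2cccc(c2)C(Nc2cc(NC(=O)C3CCCC3)ccc2)=O)<-[CH:2](C(OC)=O)=[CH2:5]1>>[Pd+:4]<-1<-2([C@@H:2](C(=O)OC)[CH2:5][c:6]13[cH]2c(C(=O)Nc1cccc(c1)NC(C1CCCC1)=O)ccc3)(<-[P:3](C)(C)C)<-[P:1](C)(C)C`. In the drawing C6-C5 forms while Pd4-C5 breaks and Pd4-C6 loosens. As drawn, the step is an insertion of an alkene into a bond between cationic palladium and an aryl carbon. In the starting complex Pd4 carries two trimethylphosphine ligands. C2 carries a methyl ester, C5 is the terminal carbon of the alkene, and the aryl ring on C6 carries an amide chain ending in a cyclopentane ring. Behind both geometries and energies stands OrbMol v2 (a neural network potential). On Pd4, C6 lies opposite P1 at the start and C2 opposite P3 at the end, and no rearranged form was examined. The other steps of the cycle were left out. At the start the alkene already lies in the plane of the other ligands, and the cost of turning it from an upright form is not counted. At the end the ring that moved is held side-on by Pd4, through C6 and a neighbouring carbon, drawn as two arrows. In the end form C5 joins C6 to C2, and C2 sits on Pd4 with its methyl ester. The system is a singly charged cation, computed without a counterion.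

The forecaster was given the drawing, the kind of step, the method and a note on the starting form, and no number. The forecaster read the metal as a square-planar cation held by strongly donating phosphines, with the alkene beside the aryl group and well placed for migration. It reasoned that this arrangement spared the cost of rotating the alkene from a perpendicular resting form. It judged C5, the unsubstituted terminus, to be the electrophilic end under the pull of the ester, and it expected the aryl group to migrate there while the metal stayed on C2. It reasoned that the positive charge helped, yet that two crowded donors left the metal less electrophilic than a chelated system, and it settled on a moderate barrier. It pictured a compact saddle, slightly early to central, with the aryl carbon still bonding to the metal as it slid. It judged the overall exchange of a pi bond and a metal-aryl bond for a sigma bond and a metal-alkyl bond clearly downhill, though it reasoned that the weak side-on hold of the arene and the crowded alkyl carbon limited the gain.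

The calculation traced the following path. Before the step C6-C5 is 2.61 Å, at the transition state 2.08 Å, after the step 1.51 Å. Pd4-C6 is 2.06 Å before the step and 2.15 Å at the saddle. Pd4-C5 runs from 2.39 Å through 2.35 Å in the transition structure to 2.83 Å. At the saddle point C2-C5 stands at 1.41 Å; it is 1.36 Å before the step and 1.52 Å after the step. Pd4-C2 is 2.14 Å in the transition state and 2.10 Å after the step. Pd4-P1 is 2.42 Å before the step, 2.33 Å at the saddle and 2.27 Å after the step. OrbMol v2 aims to copy ωB97M-V/def2-TZVPD; a small network taught at this level on similar steps corrected the electronic energies. Pd4-P3 reads 2.33 Å at the transition state, against 2.30 Å before the step and 2.40 Å after the step. Barriers count from the starting minimum, in gas-phase electronic energy. The climb reaches a saddle point 4.5 kcal/mol above the start. One starting conformer lies behind the barrier. Counted from the start, the final form is 26.1 kcal/mol lower. The energy profile also gives 30.6 kcal/mol for the reverse step.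

The verdicts follow. The forecast of 15.0 kcal/mol for the barrier was 10.5 kcal/mol too high. On the end minus the start the forecaster offered -15.0 kcal/mol, which is 11.1 kcal/mol too high. For C6-C5 in the transition state the guess, 2.08 Å, equals what was computed. On Pd4-C6 in the transition state the forecaster said 2.13 Å, which is 0.02 Å too short.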